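I begin with what the forecaster could see: the two reactants `C/[CH:1]=[CH:3]/O` and `N/[CH:6]=[N:7]/[H]`, the two products `C[CH2:1][CH2:3]O` and `N[C:6]#[N:7]`, and the list of bonds that change. It saw no number of the calculation.

I read the structures myself. H6 sits on C6 and H7 sits on N7 in one reactant. C1 and C3 share a double bond in the other. C1 bears the methyl group, C3 bears the hydroxyl group. In the products the former H6 sits on C1 and the former H7 sits on C3. So C1-H6 forms and C3-H7 forms. C6-H6 breaks and N7-H7 breaks. The reacting atoms make a ring of six at the saddle point.

Now the forecaster's reasoning. The forecaster pictured H6 as hydride-like and H7 as proton-like. It reasoned that the hydroxyl group pushes electron density onto C1. The forecaster judged the pairing of hydrogens and carbons mismatched, so the enol would give no electronic help. It thought that breaking a bond from carbon to hydrogen costs more than breaking one from nitrogen to hydrogen, and it expected the barrier to reflect that. The forecaster expected H7 to be well detached from N7 at the saddle point, whereas it expected H6 to be still distant from C1. The forecaster concluded that the four changing bonds would average out to a central transition state.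

Now the calculation, geometry before energy. The saddle point shows 1.41 Å for C1-H6 and 1.31 Å for C3-H7 and 1.33 Å for C6-H6 and 1.35 Å for N7-H7 at the transition state. I need a convention for bond orders next: the charges are IAO charges and the bond orders are of Wiberg's kind, in the IAO basis, at B3LYP-D3(BJ)/def2-SVP on the data set's geometries. The two breaking bonds come next: the bond order of C6-H6 at the transition state, 0.48, is larger than that of N7-H7, 0.42. The two new bonds show a bond order of 0.44 for C1-H6 at the transition state and a bond order of 0.49 for C3-H7. On the hydrogen that goes between the two carbons: C6-H6 and C1-H6 are about equally far along at the transition state. On all four bonds: on average the four forming and breaking bonds stand at 50% of their change in bond order at the transition state. The two hydrogens carry a charge of 0.09 e on H6 and a charge of 0.18 e on H7.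

Now I need energies, and a convention for them: the level is B3LYP-D3/TZVP in the gas phase and the energies are given in electronic energy, unless something else is named; a barrier is counted from the separate reactants, each as the data set optimised it on its own. The RGD1 data set gives the energies, at B3LYP-D3/TZVP; ours, on the set's geometries, are the bond orders and charges, at B3LYP-D3(BJ)/def2-SVP; the set assigned the saddle point to this reaction with a trained classifier, and it reports no path followed from it at a DFT level. The calculation gives a 42.1 kcal/mol barrier in electronic energy at B3LYP-D3/TZVP in the gas phase (above the separate reactants, each as the data set optimised it on its own). Between the two sides it gives a -5.9 kcal/mol reaction energy in electronic energy at B3LYP-D3/TZVP in the gas phase (between the molecules of the two sides, each as the data set optimised it on its own). For the way back it gives a reverse barrier of 48.0 kcal/mol in electronic energy at B3LYP-D3/TZVP in the gas phase (above the separate products, each as the data set optimised it on its own).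

I go item by item. On the new bond at C1: the blind forecast of 1.48 Å for C1-H6 at the transition state was 0.07 Å too long, which counts as a hit. On the breaking bond at N7: the forecast of 1.28 Å for N7-H7 was 0.07 Å too short, which counts as a hit. On the position of the saddle point: the blind forecast that the transition state would be central holds: the transition state is central. On the barrier: the blind forecast of 38.0 kcal/mol for the barrier in electronic energy at B3LYP-D3/TZVP in the gas phase (above the separate reactants, each as the data set optimised it on its own) was 4.1 kcal/mol too low.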